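What sits on the atoms that must react, before any calculation is asked about? In `C/[N+:2]([CH2-:6])=[CH:1]/[C:10](C)=[O:4]` the methylene end C6 is bare and bonded to N2. N2 also bears a methyl group and is drawn with a double bond to C1. C1 holds a hydrogen and, through C10, the acetyl group. The other reactant, `CC[C:3]#[CH:9]`, is a terminal alkyne: C3 bears the ethyl group and C9 bears a hydrogen.

What has to be known next is which end meets which carbon. Two pairings are possible. One, the substituted carbon at substituted carbon path, is drawn as `C/[N+:2]([CH2-:6])=[CH:1]/[C:10](C)=[O:4].CC[C:3]#[CH:9]>>CC[C:3]1=[CH:9][CH2:6][N:2](C)[C@@H:1]1[C:10](C)=[O:4]`: C1-C3 and C6-C9 form, and the acetyl-bearing carbon comes to stand next to the ethyl-bearing carbon. The other, the substituted carbon at unsubstituted carbon path, is drawn as `C/[N+:2]([CH2-:6])=[CH:1]/[C:10](C)=O.CC[C:3]#[CH:9]>>CC[C:3]1=[CH:9][C@@H:1]([C:10](C)=O)[N:2](C)[CH2:6]1`: C1-C9 and C6-C3 form, and the two groups end up apart. Each product, `CCC1=CCN(C)[C@@H]1C(C)=O` or `CCC1=C[C@@H](C(C)=O)N(C)C1`, holds a five-membered ring with one nitrogen. The triple bond of the alkyne is drawn as a double bond in each of them, and the C1-N2 double bond as a single bond.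

Which pairing should carry the lower barrier? One would expect the methylene end C6 to be the stronger nucleophile. The acetyl group should pull electron density toward itself and leave C1 the less nucleophilic end. The forecaster reasoned that C9 would be the most electrophilic alkyne carbon (probably a mistake, since an alkyl group usually makes the terminal carbon the more nucleophilic end) and the one most open to approach. On that premise it argued that C6 and C9 would make the matched pair. The acetyl and ethyl groups would then meet at C1 and C3, but the forecaster judged that this penalty would be small at the saddle point. On the same premise the other pairing should be mismatched, and it should bring C6 against the ethyl-bearing carbon. The forecaster expected that the substituted carbon at substituted carbon path would have the lower barrier.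

The level is ωB97M-V/def2-TZVP//B3LYP-D3(BJ)/def2-SVP in the gas phase and the energies are given in electronic energy, unless something else is named; a barrier is counted from the separated molecules. The blind forecast that the substituted carbon at substituted carbon path would have the lower barrier does not hold: the barrier in electronic energy above the separated molecules at ωB97M-V/def2-TZVP//B3LYP-D3(BJ)/def2-SVP in the gas phase on the substituted carbon at unsubstituted carbon path, 7.5 kcal/mol, and that on the substituted carbon at substituted carbon path, 7.2 kcal/mol, are about the same.

A sceptic now wants to look inside the two saddle points, and that needs a definition: by bond order is meant the Wiberg bond order in the IAO basis, by charge the IAO charge, at B3LYP-D3(BJ)/def2-SVP. How far has each new bond come by then? C1-C3 has covered 18% of the way to its product bond order at the transition state of the substituted carbon at substituted carbon path, while C6-C9 has covered 30% of the way to its product bond order. For the rival pairing, C1-C9 has covered 21% of the way to its product bond order at the transition state of the substituted carbon at unsubstituted carbon path, while C6-C3 has covered 28% of the way to its product bond order. Where do the saddle points stand along their paths? The transition state is early in both paths.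

Do the atoms of the methylene and acetyl ends tell the two structures apart? The two paths are about the same in the charge on C1 and the charge on C6, all at the transition state. That leaves the two alkyne carbons to inspect, each of which has a different partner in the two paths. One structure has -0.04 e on C3 at the transition state of the substituted carbon at substituted carbon path and -0.26 e on C9. The other has -0.06 e on C3 at the transition state of the substituted carbon at unsubstituted carbon path and -0.25 e on C9.

Now the question of the energies can be put exactly: how wide is the gap between the two barriers? The barrier in electronic energy above the separated molecules at ωB97M-V/def2-TZVP//B3LYP-D3(BJ)/def2-SVP in the gas phase of the substituted carbon at substituted carbon path and that of the substituted carbon at unsubstituted carbon path lie 0.3 kcal/mol apart, which counts as about the same. What may be concluded from a gap of that width? The substituted carbon at substituted carbon path and the substituted carbon at unsubstituted carbon path lie too close to name a winner.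

Two further checks remain open. What of the two products, each counted against its separate starting molecules? The reaction energy in electronic energy between the separate, relaxed molecules of the two sides at ωB97M-V/def2-TZVP//B3LYP-D3(BJ)/def2-SVP in the gas phase on the substituted carbon at unsubstituted carbon path, -71.0 kcal/mol, and that on the substituted carbon at substituted carbon path, -71.4 kcal/mol, are about the same. And what do the barriers look like at the level used for the geometries? The barrier in electronic energy above the separated molecules at B3LYP-D3(BJ)/def2-SVP in the gas phase on the substituted carbon at unsubstituted carbon path, 4.4 kcal/mol, and that on the substituted carbon at substituted carbon path, 3.6 kcal/mol, are about the same.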